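The question: what is the barrier of the step `Br[C:5]#[N+:2][O-:3].CSC1=CC(=O)[CH:8]=[CH:4]C1=O>>CSC1=CC(=O)[C@@H:8]2[C:5](Br)=[N:2][O:3][C@@H:4]2C1=O`, and how many numbers can that one word stand for?

The bonds change in a ring of five atoms: C5, N2 and O3 come from `[O-:3][N+:2]#[C:5]Br`, while C4 and C8 come from `CSC1=CC(=O)[CH:8]=[CH:4]C1=O`. Two new bonds form, C5-C8 and O3-C4. C8-C4 drops to a single bond, and the triple bond C5-N2 becomes a double bond. Bromine stays on C5. N2 and O3 carry formal charges in the reactant and none in the product. C4 and C8 each stand next to a carbonyl carbon, and the other carbon-carbon double bond of the six-membered ring, the one bearing the methylthio group, is unchanged in the product. That six-membered ring is now fused at C4 and C8 to a new five-membered ring. The step drawn here, read from left to right, is a 1,3-dipolar cycloaddition of a nitrile oxide to an alkene.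

How high is the saddle point? How does its height respond to the level of theory, and how to the medium? Where does the step end?

Unless something else is named, barriers are counted from the separated molecules and given in electronic energy, in the gas phase, at ωB97M-V/def2-TZVP//B3LYP-D3(BJ)/def2-SVP. The calculation finds a barrier that comes to 7.2 kcal/mol in electronic energy above the separated molecules at ωB97M-V/def2-TZVP//B3LYP-D3(BJ)/def2-SVP in the gas phase.

Now the geometries stay and the method of the energy changes. On the geometries optimised at B3LYP-D3(BJ)/def2-SVP, the saddle point's and those of the minima on both sides, the barrier in electronic energy above the separated molecules in the gas phase comes to 2.3 kcal/mol at B3LYP-D3(BJ)/def2-SVP, 6.5 kcal/mol at M06-2X/6-31G(d), 10.0 kcal/mol at ωB97X-D/def2-TZVP and 7.2 kcal/mol at ωB97M-V/def2-TZVP. Against the geometry's own level, going from B3LYP-D3(BJ)/def2-SVP to M06-2X/6-31G(d)//B3LYP-D3(BJ)/def2-SVP, in electronic energy in the gas phase, raises the barrier, counted from the separated molecules, by 4.2 kcal/mol. Against the same reference, going from B3LYP-D3(BJ)/def2-SVP to ωB97X-D/def2-TZVP//B3LYP-D3(BJ)/def2-SVP, in electronic energy in the gas phase, raises the barrier, counted from the separated molecules, by 7.7 kcal/mol.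

The medium comes last. Four continuum treatments are at hand, two for each of two solvents. With the first, the barrier, counted from the separated molecules, rises by 1.1 kcal/mol on the way from the gas phase into a conductor-like polarizable continuum model of acetonitrile, at B3LYP-D3(BJ)/def2-SVP, in electronic energy. With the second, the barrier, counted from the separated molecules, moves by 0.8 kcal/mol on the way from the gas phase into the SMD (solvation model based on density) continuum model of acetonitrile, at B3LYP-D3(BJ)/def2-SVP, in electronic energy: the two values count as about the same. With the third, the barrier, counted from the separated molecules, moves by 0.6 kcal/mol on the way from the gas phase into a conductor-like polarizable continuum model of toluene, at B3LYP-D3(BJ)/def2-SVP, in electronic energy: the two values count as about the same. With the fourth, the barrier, counted from the separated molecules, rises by 1.2 kcal/mol on the way from the gas phase into the SMD (solvation model based on density) continuum model of toluene, at B3LYP-D3(BJ)/def2-SVP, in electronic energy.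

What remains is the end of the path. The step shows a reaction energy that comes to -32.4 kcal/mol in electronic energy between the minima at the two ends of the path at B3LYP-D3(BJ)/def2-SVP in the gas phase. The same step has a reaction energy that comes to -42.1 kcal/mol in electronic energy between the minima at the two ends of the path at ωB97M-V/def2-TZVP//B3LYP-D3(BJ)/def2-SVP in the gas phase.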